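The ring of reacting atoms at the saddle point of `C=C[N:3]=[N+:9]=[N-:2].COC[C:7]1=[CH:4]CCC1>>C=C[N:3]1[N:9]=[N:2][C@@H:4]2CCC[C@:7]12COC` has five members: N3, N9, N2, C4 and C7. As drawn, from left to right, this step is a 1,3-dipolar cycloaddition of an azide to an alkene. In the azide `C=C[N:3]=[N+:9]=[N-:2]`, N3 carries the vinyl group and N2 is the terminal nitrogen. In the alkene `COC[C:7]1=[CH:4]CCC1`, C7 carries the methoxymethyl group, C4 carries a hydrogen, and the two carbons share the double bond of their ring. Two bonds form: N3-C7 and N2-C4. C7-C4 drops to a single bond, and N3-N9 drops to a single bond.

The drawn structures say which bonds change. They leave two questions open: how high is the barrier, and how far does that number differ from one level of theory to another? The saddle point and the minima on both sides were optimised at B3LYP-D3(BJ)/def2-SVP, and every other level discussed here is a single point on those structures. The level is B3LYP-D3(BJ)/def2-SVP in the gas phase, the energies are given in electronic energy and a barrier is counted from the separated molecules, unless something else is named.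

What does the level of the geometry itself give? The calculation finds a barrier of 10.8 kcal/mol in electronic energy above the separated molecules at B3LYP-D3(BJ)/def2-SVP in the gas phase. For the step as a whole, it has a -34.7 kcal/mol reaction energy in electronic energy between the separate, relaxed molecules of the two sides at B3LYP-D3(BJ)/def2-SVP in the gas phase.

What happens to these two numbers when the energies are taken anew on the same structures? One single point uses M06-2X/def2-TZVP. This single point yields a barrier of 20.2 kcal/mol in electronic energy above the separated molecules at M06-2X/def2-TZVP//B3LYP-D3(BJ)/def2-SVP in the gas phase. Going from B3LYP-D3(BJ)/def2-SVP to M06-2X/def2-TZVP//B3LYP-D3(BJ)/def2-SVP, in electronic energy in the gas phase, raises the barrier, counted from the separated molecules, by 9.4 kcal/mol. The step as a whole then carries a -33.7 kcal/mol reaction energy in electronic energy between the separate, relaxed molecules of the two sides at M06-2X/def2-TZVP//B3LYP-D3(BJ)/def2-SVP in the gas phase.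

One level remains: what does ωB97M-V/def2-TZVP give on these structures? Here the computed value is a barrier of 17.7 kcal/mol in electronic energy above the separated molecules at ωB97M-V/def2-TZVP//B3LYP-D3(BJ)/def2-SVP in the gas phase. Going from B3LYP-D3(BJ)/def2-SVP to ωB97M-V/def2-TZVP//B3LYP-D3(BJ)/def2-SVP, in electronic energy in the gas phase, raises the barrier, counted from the separated molecules, by 6.9 kcal/mol. For the whole step, this single point returns a -37.1 kcal/mol reaction energy in electronic energy between the separate, relaxed molecules of the two sides at ωB97M-V/def2-TZVP//B3LYP-D3(BJ)/def2-SVP in the gas phase.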